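In `COC(=O)[C:8]1=[C:4](OC(C)=O)[N:7](C)[C:10](=[O:2])[C:1]1=[O:9]>>COC(=O)[C:8](/[C:4](OC(C)=O)=[N:7]/C)=[C:1]=[O:9].[C-:10]#[O+:2]`, the bonds that have to break are N7-C10 and C10-C1, and no bond is drawn as forming. As drawn, from left to right, this step is a loss of carbon monoxide from a pyrrole-2,3-dione to an imidoylketene. The reactant `COC(=O)[C:8]1=[C:4](OC(C)=O)[N:7](C)[C:10](=[O:2])[C:1]1=[O:9]` is a five-membered ring of C1, C10, N7, C4 and C8. C10 and C1 are neighbouring ring carbonyl carbons, C10 bearing O2 and C1 bearing O9. N7 carries a methyl group and is bonded to C10 and C4. C4 carries an acetoxy group, attached through its oxygen, and C8 carries a methyl ester group. C4 and C8 are joined by the one carbon-carbon double bond of the ring. C10 has two bonds within the ring, and the step cuts both of them. The atom leaves with O2 as carbon monoxide, `[C-:10]#[O+:2]`, in which C10-O2 is drawn as a triple bond with a negative formal charge on C10 and a positive formal charge on O2. The remaining atoms form the open chain `C/[N:7]=[C:4](\OC(C)=O)[C:8](=[C:1]=[O:9])C(=O)OC`. In this chain, N7-C4 rises to a double bond, which gives an imine unit with the methyl group on N7 and the acetoxy group on C4. C8-C4 drops to a single bond. C1-C8 rises to a double bond. C1 is then the ketene carbon, doubly bonded to both C8 and O9. The geometries are those optimised in the gas phase, and a solvent model enters by single-point energies on them; the barriers told here are electronic energies, all at B3LYP-D3(BJ)/def2-SVP; as its zero a barrier has the reactant at its lowest located minimum. For this step a barrier of 42.4 kcal/mol in the gas phase stands beside one of 48.0 kcal/mol in a conductor-like polarizable continuum model of acetonitrile, and the shift is +5.6 kcal/mol. With 245 steps of this class counted, the barrier shifts by a median of +5.1 kcal/mol, in eight of ten steps by +4.0 kcal/mol to +6.0 kcal/mol; this step belongs to those counted and lies within that span. For a further step that belongs to this class, add 5.1 kcal/mol to the value in the gas phase, and the result estimates that step's barrier in the conductor-like model of acetonitrile; the margin on that is 1.1 kcal/mol, the farthest that the span runs from its median; the margin tells how well the one medium's barrier can stand in for the other's, nothing on the continuum model's accuracy. Taking this step as the case, 42.4 kcal/mol plus 5.1 kcal/mol is 47.5 kcal/mol; computed in the conductor-like model of acetonitrile, the barrier is 48.0 kcal/mol; the gap, 0.5 kcal/mol, lies inside the margin; with nothing added the gap would be 5.6 kcal/mol.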